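`CC(C)(C)c1cc[nH:8][c:9](=[O:4])c1.[OH2:7]`

We have four bonds on this board: H8-O7 and O4-H7 have to form, H8-N8 and O7-H7 have to break, all in `CC(C)(C)c1cc[nH:8][c:9](=[O:4])c1.[OH2:7]>>CC(C)(C)c1cc[n:8][c:9]([OH:4])c1.[OH2:7]`. As drawn, from left to right, this step is a tautomerisation by a 1,3-proton shift over one relay molecule. Let us read the left side slowly. The ring has six atoms, N8 and C9 are neighbours in it, N8 carries H8, and C9 carries O4 through a drawn double bond. The tert-butyl group stands on a ring carbon two bonds away from C9, and no bond of our list touches it. The water molecule brings O7 and H7. So H8 leaves N8 for O7, and H7 leaves O7 for O4: the water oxygen gives up one hydrogen and takes on another. On the right side C9-O4 drops to a single bond, and O4 carries the former H7.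

Before we walk along the path we fix our terms. The bond orders are of Wiberg's kind, in the IAO basis. What follows is electronic energy at B3LYP-D3(BJ)/ma-def2-SVP (with p functions on hydrogen) in a conductor-like polarizable continuum model of water wherever nothing else is named, with each barrier counted from the complex of the two partners; the geometries were optimised in that medium too.

We walk from the reactant end with our eyes on H8, between N8 and O7, and on H7, between O7 and O4. 6% into the stretch of the path in which the bonds change, the electronic energy at B3LYP-D3(BJ)/ma-def2-SVP (with p functions on hydrogen) in a conductor-like polarizable continuum model of water stands at 1.8 kcal/mol above the complex of the two partners; H8-O7 is 1.74 Å long (bond order 0.10), O4-H7 is 1.65 Å long (0.15), H8-N8 is 1.03 Å long (0.78), O7-H7 is 1.00 Å long (0.72).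

Where on this stretch does the transition state lie? The transition state lies at 55% of the stretch of the path in which the bonds change. And how much of the bond change has been made there? The four forming and breaking bonds have made 57% of their change in bond order at the transition state, on average: by that measure (under 40% early, over 60% late) it is central; where it lies on the way, in per cent of the stretch, is another measure. How high does it stand? The calculation gives a barrier of 15.5 kcal/mol at B3LYP-D3(BJ)/ma-def2-SVP (with p functions on hydrogen) in a conductor-like polarizable continuum model of water, in electronic energy, above the complex of the two partners. Beside it we set a barrier of 16.7 kcal/mol at ωB97M-V/def2-TZVP//B3LYP-D3(BJ)/ma-def2-SVP (with p functions on hydrogen) in a conductor-like polarizable continuum model of water, in electronic energy, above the complex of the two partners.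

Now the four bonds themselves. The path runs in one stage. Do O4-H7 and O7-H7, the two bonds at H7, change one after the other? Along the path O4-H7 and O7-H7 change together. And how does O4-H7 stand against H8-N8 at the transition state? At the transition state, O4-H7 is further along than H8-N8.

We go on along the path and read the same four bonds again, H8-O7, O4-H7, H8-N8 and O7-H7. 94% into the stretch of the path in which the bonds change, the electronic energy at B3LYP-D3(BJ)/ma-def2-SVP (with p functions on hydrogen) in a conductor-like polarizable continuum model of water stands at 7.0 kcal/mol above the complex of the two partners; H8-O7 is 1.01 Å long (bond order 0.69), O4-H7 is 1.00 Å long (0.71), H8-N8 is 1.65 Å long (0.19), O7-H7 is 1.67 Å long (0.15). For the step as a whole we are left with a reaction energy of 5.9 kcal/mol at B3LYP-D3(BJ)/ma-def2-SVP (with p functions on hydrogen) in a conductor-like polarizable continuum model of water, in electronic energy, between the minima at the two ends of the path.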